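The question is what changes between the two structures of this step, and how the calculation places the step within its class. Next to the reacting atoms, the drawing `C[SiH:6](C)[C:3](c1cccnc1)=[O:1]>>C[SiH:6](C)[O:1][C:3]c1cccnc1` shows a pyridine ring on C3, and two methyl groups and a hydrogen on Si6. As drawn, from left to right, this step is a 1,2-shift of silicon from carbon to oxygen in an acylsilane. In the reactant, C3 is a carbonyl carbon with three partners: O1 by a double bond, Si6 by a single bond, and a carbon of the pyridine ring by a single bond. O1 has C3 as its sole partner. The six-membered ring holds five carbons and one nitrogen, and one ring carbon stands between the nitrogen and the carbon that bears C3. The product is a siloxycarbene. In it, O1 stands between Si6 and C3 as an ether-type oxygen with two single bonds, and C3 is a divalent carbon whose two partners are O1 and the ring carbon, with no hydrogen on it. Si6 passes from C3 to O1. Si6-O1 is the new bond, and Si6-C3 breaks. C3-O1 drops to a single bond. The comparison is of electronic energies in the gas phase; one set of geometries, optimised at B3LYP-D3(BJ)/def2-SVP, serves both levels; reaction energies are differences between the reactant and the product, each at its lowest located minimum. This step's reaction energy reads 30.8 kcal/mol at B3LYP-D3(BJ)/def2-SVP and 24.2 kcal/mol at ωB97M-V/def2-TZVP, a shift of -6.6 kcal/mol. In this class, with 105 steps counted, the median shift is -6.6 kcal/mol, with eight of ten between -6.9 kcal/mol and -6.3 kcal/mol; among those counted, this step lies inside that span. As to a further step of the class, take 6.6 kcal/mol off its reaction energy at B3LYP-D3(BJ)/def2-SVP to estimate the one at ωB97M-V/def2-TZVP; the margin is 0.3 kcal/mol, as far as that span reaches from the median; the margin tells how well the one level can stand in for the other in this class, not how accurate either is. Worked on this step, 30.8 kcal/mol less 6.6 kcal/mol makes 24.2 kcal/mol: the value at ωB97M-V/def2-TZVP, to the tenth.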